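`[OH+]=C([C:4](Cl)=[CH2:7])[C:6](Cl)=[CH2:5]`

A chlorine atom sits on C4 and another on C6, and a protonated carbonyl carbon stands next to both in the reaction `[OH+]=C([C:4](Cl)=[CH2:7])[C:6](Cl)=[CH2:5]>>OC1=[C:6](Cl)[CH2:5][CH2:7][C+:4]1Cl`. As drawn, from left to right, this step is a Nazarov cyclisation.

What is the starting molecule? It is an open chain of five carbons and holds no ring. The central carbon carries an oxygen with one hydrogen on it, and the formal positive charge is drawn on that oxygen. An arm stands on either side of the central carbon: C4 is double-bonded to the methylene end C7, and C6 is double-bonded to the methylene end C5. The two arms are alike as drawn, each with chlorine on its inner carbon and two hydrogens on its outer carbon.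

Which atoms join? C7 and C5 are the two ends of the chain. The new bond is C7-C5, and one end of the chain is thereby tied to the other. No bond breaks.

What becomes of the two double bonds of the arms? C7-C4 drops to a single bond. C6-C5 drops to a single bond.

What does the product hold that is new? It has a five-membered ring made of the central carbon, C6, C5, C7 and C4. The central carbon now bears a hydroxyl group and a double bond to C6, and C6 keeps its chlorine. C4 keeps its chlorine too and now bears the formal positive charge.

Counted from the reactant at its lowest located minimum; in this class one molecule passes through the saddle point; all at B3LYP-D3(BJ)/def2-SVP in the gas phase, the geometries and harmonic frequencies too. Zero-point energy is what a molecule's vibrations keep at absolute zero; a barrier takes in its change from starting point to saddle point. In electronic energy 12.7 kcal/mol, with zero-point energy 12.5 kcal/mol: this reaction's correction comes to -0.2 kcal/mol. 133 reactions counted for the class: a median correction of -0.8 kcal/mol, four in five between -1.0 kcal/mol and -0.5 kcal/mol. Among these reactions a correction of -0.8 kcal/mol brought the electronic barrier to the one with zero-point energy, within a margin of 0.3 kcal/mol, in at least four cases in five. Here: 11.9 kcal/mol with the median correction, 12.5 kcal/mol by the calculation: 0.6 kcal/mol apart, outside the margin.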